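I look at what sits on the reacting atoms. In `[H]/[N:3]=[CH:5]\N`, C5 carries an amino group and a double bond to N3, and N3 carries one hydrogen. In `O=[CH:2][NH2:7]`, C2 carries a double bond to oxygen and the amino nitrogen N7. The same two molecules take other labels in the second channel. There `N[CH:2]=[O:8]` has C2 with its oxygen O8, and `[H]/N=[CH:5]\[NH2:4]` has C5 with its amino nitrogen N4.

I write channel 1 down as drawn: `[H]/[N:3]=[CH:5]\N.O=[CH:2][NH2:7]>>N[CH:5]([NH:3][CH:2]=O)[NH2:7]`. C5-N7 forms and N3-C2 forms. N7-C2 breaks. C5-N3 drops to a single bond. The reacting atoms form a ring of four atoms at the saddle point. In the product, C5 carries two amino groups and N3, and C2 keeps its double bond to oxygen.

Now channel 2 as drawn: `N[CH:2]=[O:8].[H]/N=[CH:5]\[NH2:4]>>[H]/N=[CH:5]\[O:8][CH:2](N)[NH2:4]`. N4-C2 forms and O8-C5 forms. N4-C5 breaks. C2-O8 drops to a single bond. Here too the reacting atoms form a ring of four atoms at the saddle point. In the product, O8 sits between C5 and C2, and C5 keeps its double bond to nitrogen.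

What would one expect from these structures alone? The forecaster reasoned that N3 would be a good nucleophile. It thought that C2 would be the most electrophilic site in the pair. It judged that the bonds made in channel 1 would be well matched to the bond broken. The forecaster argued that the lone pair of N4 would be partly tied up in the pi system. It reasoned that O8 would be a weak nucleophile. It thought that channel 2 would destroy two stabilised systems at once. The forecaster expected that channel 1 would have the lower barrier. It also guessed a size for the gap between the two.

The energies are the RGD1 data set's own, at B3LYP-D3/TZVP; the set assigned each saddle point to its reaction with a trained classifier and reports no path followed from any of them at a DFT level; bond orders and charges are ours, at B3LYP-D3(BJ)/def2-SVP on the data set's geometries. Unless something else is named, an energy here is an electronic energy at B3LYP-D3/TZVP in the gas phase, and a barrier is counted from the separate reactants, each as the data set optimised it on its own.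

On the two barrier heights: the blind forecast that channel 1 would have the lower barrier holds: the barrier in electronic energy at B3LYP-D3/TZVP in the gas phase (above the separate reactants, each as the data set optimised it on its own) on channel 1, 44.0 kcal/mol, is lower than that on channel 2, 56.2 kcal/mol. The blind forecast of 7.0 kcal/mol for the gap by which channel 1 would lie below the other, both barriers taken in electronic energy at B3LYP-D3/TZVP in the gas phase (above the separate reactants, each as the data set optimised it on its own), came out 5.2 kcal/mol too small. Channel 1 has the lower barrier of the two channels told here: the barrier in electronic energy at B3LYP-D3/TZVP in the gas phase (above the separate reactants, each as the data set optimised it on its own) of channel 2 lies 12.2 kcal/mol above that of channel 1.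

Now I compare the two products. The reaction energy in electronic energy at B3LYP-D3/TZVP in the gas phase (between the molecules of the two sides, each as the data set optimised it on its own) on channel 1, -8.2 kcal/mol, is lower than that on channel 2, 9.9 kcal/mol.

I need a measure for the saddle points. By bond order is meant the Wiberg bond order in the IAO basis, by charge the IAO charge, at B3LYP-D3(BJ)/def2-SVP on the data set's geometries. The transition state is central in both channels. How far have the three forming and breaking bonds come? The mean share of their change in bond order that the three forming and breaking bonds have made at the transition state of channel 1, 50%, is smaller than that at the transition state of channel 2, 56%. How evenly do they change? The synchronicity at the transition state of channel 1, 0.90, is larger than that at the transition state of channel 2, 0.78.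

I take the single bonds of channel 1 now. At the transition state of channel 1, C5-N7 and N7-C2 are about equally far along, and at the transition state of channel 1, N3-C2 is further along than N7-C2.

I turn to channel 2. At the transition state of channel 2, N4-C2 is further along than O8-C5. At the transition state of channel 2, N4-C5 is less advanced than N4-C2, and at the transition state of channel 2, N4-C5 and O8-C5 are about equally far along.

Then I read the charges on the four reacting atoms. Channel 1 shows C5 with a charge of 0.22 e at the transition state of channel 1 and C2 with a charge of 0.33 e. Its other two atoms are N3 with a charge of -0.45 e and N7 with a charge of -0.51 e. Channel 2 shows C2 with a charge of 0.31 e at the transition state of channel 2 and C5 with a charge of 0.20 e. Its other two atoms are O8 with a charge of -0.59 e and N4 with a charge of -0.34 e.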